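`CO/[CH:4]=[CH:8]/[CH:9]=[CH2:5].CO/[CH:7]=[CH:6]/C=O`

Start with what you can read off the drawing. In the first molecule, a four-carbon chain with two double bonds, C4 carries a methoxy group and C5 is a bare methylene end. In the second molecule, C7 carries a methoxy group and C6 carries a formyl group. Here is the step as drawn: `CO/[CH:4]=[CH:8]/[CH:9]=[CH2:5].CO/[CH:7]=[CH:6]/C=O>>CO[C@H:4]1[CH:8]=[CH:9][CH2:5][C@@H:6](C=O)[C@@H:7]1OC`. As drawn, from left to right, this step is a Diels-Alder reaction.

What has to change? C5-C6 forms and C4-C7 forms, so two new bonds close a six-membered ring. C8-C4, C5-C9 and C6-C7 each drop to a single bond, and C9-C8 rises to a double bond.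

So what would you expect from the structures alone? The forecaster reasoned that the methoxy group on C4 would push electron density toward C5. It judged that the aldehyde would withdraw from C6. It thought that the methoxy group on C7 would partly counteract the aldehyde. The forecaster argued that this pairing would place the two donor-bearing carbons side by side. It concluded that this orientation should carry a barrier somewhat higher than the best one. For the energy of the whole step, the forecaster reasoned that trading two pi bonds for two sigma bonds should make the reaction strongly exothermic. It thought that lost conjugation and a gauche arrangement of the substituents would trim this.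

Now to the calculation. The setting, unless another is named: electronic energy, ωB97M-V/def2-TZVP//B3LYP-D3(BJ)/def2-SVP, the gas phase, with a barrier measured from the separated molecules. The path computed for this step runs through the endo saddle point. For this saddle point you get a 25.0 kcal/mol barrier above the separated molecules, in electronic energy at ωB97M-V/def2-TZVP//B3LYP-D3(BJ)/def2-SVP in the gas phase. The blind forecast of 18.0 kcal/mol for the barrier in electronic energy above the separated molecules at ωB97M-V/def2-TZVP//B3LYP-D3(BJ)/def2-SVP in the gas phase turned out 7.0 kcal/mol too low.

From where do you count? The complex of the two partners is the other starting point, and from it you find a 26.4 kcal/mol barrier above the complex of the two partners, in electronic energy at ωB97M-V/def2-TZVP//B3LYP-D3(BJ)/def2-SVP in the gas phase. Step back now to the level of the geometry, and look at the gap between the two zeros. Counted from the complex of the two partners the barrier in electronic energy at B3LYP-D3(BJ)/def2-SVP in the gas phase is 4.2 kcal/mol higher than counted from the separated molecules. The depth of the complex is no sharp number here: in a double-zeta basis close partners borrow each other's basis functions, and that lowers both the complex and the transition state by a few kcal/mol against the separated molecules.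

What happens if you keep the structures and change the level? Go through them one by one. One set of structures, the saddle point and the minima on both sides as optimised at B3LYP-D3(BJ)/def2-SVP, gives a barrier in electronic energy above the separated molecules in the gas phase of 18.3 kcal/mol at B3LYP-D3(BJ)/def2-SVP, 19.4 kcal/mol at M06-2X/6-31G(d), 24.3 kcal/mol at M06-2X/def2-TZVP, 27.6 kcal/mol at ωB97X-D/def2-TZVP and 25.0 kcal/mol at ωB97M-V/def2-TZVP. How far does each move carry you? From B3LYP-D3(BJ)/def2-SVP to M06-2X/6-31G(d)//B3LYP-D3(BJ)/def2-SVP the barrier, counted from the separated molecules, rises by 1.1 kcal/mol; both barriers are in electronic energy in the gas phase. Next, from B3LYP-D3(BJ)/def2-SVP to M06-2X/def2-TZVP//B3LYP-D3(BJ)/def2-SVP the barrier, counted from the separated molecules, rises by 6.0 kcal/mol; both barriers are in electronic energy in the gas phase. Finally, from B3LYP-D3(BJ)/def2-SVP to ωB97X-D/def2-TZVP//B3LYP-D3(BJ)/def2-SVP the barrier, counted from the separated molecules, rises by 9.3 kcal/mol; both barriers are in electronic energy in the gas phase.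

Where does the step lead? The path ends with a -28.1 kcal/mol reaction energy between the minima at the two ends of the path, in electronic energy at ωB97M-V/def2-TZVP//B3LYP-D3(BJ)/def2-SVP in the gas phase. You also find a -21.8 kcal/mol reaction energy between the minima at the two ends of the path, in electronic energy at B3LYP-D3(BJ)/def2-SVP in the gas phase. The two sides taken apart show a -32.5 kcal/mol reaction energy between the separate, relaxed molecules of the two sides, in electronic energy at ωB97M-V/def2-TZVP//B3LYP-D3(BJ)/def2-SVP in the gas phase. The blind forecast of -36.0 kcal/mol for the reaction energy in electronic energy between the separate, relaxed molecules of the two sides at ωB97M-V/def2-TZVP//B3LYP-D3(BJ)/def2-SVP in the gas phase turned out 3.5 kcal/mol too low.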